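Which bonds change in the step `c1ccc(O[C:3]([CH:9]=[C:5]=[O:8])=[O:2])cc1.C[C:7](C(F)(F)F)=[O:6]>>C[C@:7]1(C(F)(F)F)[O:2][C:3](Oc2ccccc2)=[CH:9][C:5](=[O:8])[O:6]1`, and how high is its barrier?

In `c1ccc(O[C:3]([CH:9]=[C:5]=[O:8])=[O:2])cc1` a phenoxy group sits on C3, which also bears the carbonyl oxygen O2 and is joined to C9. C9 carries one hydrogen and links C3 to C5, the ketene carbon that bears O8. In `C[C:7](C(F)(F)F)=[O:6]` the reacting atoms are the carbonyl carbon C7 and its oxygen O6, and C7 carries a methyl group and a trifluoromethyl group. Neither C5 nor C7 bears a hydrogen as drawn.

The step drawn here, read from left to right, is a [4+2] cycloaddition of an alpha-oxoketene with a carbonyl compound to a 1,3-dioxin-4-one.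

The chain O2, C3, C9 and C5 of the ketene supplies four atoms, and the carbonyl group of the ketone supplies C7 and O6. Two bonds form. O2-C7 joins the ester carbonyl oxygen to the ketone carbon, and C5-O6 joins the ketene carbon to the ketone oxygen. O2-C3 drops to a single bond. C7-O6 drops to a single bond. C9-C5 drops to a single bond. C3-C9 rises to a double bond. The phenoxy, methyl and trifluoromethyl groups stay on their carbons, and the hydrogen stays on C9.

The product `C[C@@:7]1(C(F)(F)F)[O:6][C:5](=[O:8])[CH:9]=[C:3](Oc2ccccc2)[O:2]1` has a new six-membered ring of O2, C3, C9, C5, O6 and C7. In it C7 bears the two ring oxygens beside its methyl and trifluoromethyl groups and is drawn as a stereocentre with one configuration. C3 bears the phenoxy group and the ring oxygen O2, and C5 bears the ring oxygen O6 and the carbonyl oxygen O8.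

On geometries from B3LYP-D3(BJ)/def2-SVP throughout: electronic energies in the gas phase, with barriers from the complex of the two partners. A complex of the two molecules lies 9.7 kcal/mol below them at B3LYP-D3(BJ)/def2-SVP, and the saddle point 1.3 kcal/mol below them: counted from the separated molecules the barrier would be negative, so the barriers here count from the complex. The depth of the complex is no sharp number here: in a double-zeta basis close partners borrow each other's basis functions, and that lowers both the complex and the transition state by a few kcal/mol against the separated molecules.

The barrier of this step: 8.4 kcal/mol at B3LYP-D3(BJ)/def2-SVP; 11.1 kcal/mol at B3LYP-D3(BJ)/def2-TZVP; the move, +2.7 kcal/mol. For that change the class's median is +1.7 kcal/mol over 248 steps computed alike; eight of ten lie between +0.8 kcal/mol and +2.4 kcal/mol; this step lies over the upper end of that span. In eight of ten or more of these steps the class's median, added to the barrier at B3LYP-D3(BJ)/def2-SVP, gave the barrier at B3LYP-D3(BJ)/def2-TZVP to within 0.9 kcal/mol: on a next step of the class computed alike allow for that much. On this step itself 8.4 kcal/mol with the median added gives 10.1 kcal/mol, 1.0 kcal/mol from the 11.1 kcal/mol at B3LYP-D3(BJ)/def2-TZVP: outside that allowance; without the median added the miss is 2.7 kcal/mol; this step is one of the 248 steps counted.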